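`O=c1o[cH:5][c:8](C(F)(F)F)[cH:9][cH:4]1.[CH:3]#[CH:7]`

Question: what does replacing the hydrogen on C7 of the alkyne by a 2-pyridyl group do to the barrier and to the transition state of its addition to a trifluoromethyl-substituted ring?

Both reactions use the same ring, `O=c1[cH:4][cH:9][c:8](C(F)(F)F)[cH:5]o1`, with the trifluoromethyl group on C8, and in both the new bonds go to C4 and C5. For the hydrogen member the reaction as drawn is `O=c1o[cH:5][c:8](C(F)(F)F)[cH:9][cH:4]1.[CH:3]#[CH:7]>>O=C1O[C@@H:5]2[C:8](C(F)(F)F)=[CH:9][C@H:4]1[CH:3]=[CH:7]2`. Two bonds form in the same step, C4-C3 and C5-C7. C3-C7 becomes a double bond, C9-C8 rises to a double bond, and C4-C9 and C8-C5 drop to single bonds. In the product, C4 and C5 are joined by three bridges: the ester group, C9 with C8, and C3 with C7.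

The one change sits on C7, as in `[CH:3]#[C:7]c1ccccn1`. C7 is itself a reacting atom, an end of the new bond C5-C7, and C3 carries hydrogen in both members. This leaves three questions. How high is each barrier? What happens to the bond at the carbon that bears the group? What happens to the bond at the other end of the alkyne?

Energies are given in electronic energy at ωB97M-V/def2-TZVP//B3LYP-D3(BJ)/def2-SVP in the gas phase, unless something else is named, and a barrier is counted from the separated molecules. Going from the hydrogen member to the 2-pyridyl member lowers the barrier in electronic energy above the separated molecules at ωB97M-V/def2-TZVP//B3LYP-D3(BJ)/def2-SVP in the gas phase by 3.0 kcal/mol, from 22.6 kcal/mol to 19.6 kcal/mol.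

Now the two transition states, one bond at a time, beginning with C5-C7, the bond on the carbon that bears the group. Bond orders are Wiberg bond orders in the IAO basis, at B3LYP-D3(BJ)/def2-SVP. For this bond and for the progress of both new bonds, the two members are about the same in the C5-C7 distance and the mean share of their change in bond order that the two forming bonds have made, all at the transition state.

The other new bond joins C4 to C3, at the end of the alkyne away from the group. For this distance, C4-C3 at the transition state of the hydrogen member, 2.31 Å, is longer than that bond at the transition state of the 2-pyridyl member, 2.27 Å.

How do the two new bonds compare within each member? Here C4-C3 at the transition state of the hydrogen member, 2.31 Å, is longer than C5-C7, 2.16 Å. In the other member, C4-C3 at the transition state of the 2-pyridyl member, 2.27 Å, is longer than C5-C7, 2.18 Å.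

How evenly do the two bonds change? The hydrogen member has a synchronicity of 0.91 at the transition state of the hydrogen member, and the 2-pyridyl member has a synchronicity of 0.96 at the transition state of the 2-pyridyl member. As for the place on the path, the transition state is early in both members.

Where does the step end? In the calculation, the reaction energy in electronic energy between the separate, relaxed molecules of the two sides at ωB97M-V/def2-TZVP//B3LYP-D3(BJ)/def2-SVP in the gas phase for the hydrogen member, -41.0 kcal/mol, is higher than that for the 2-pyridyl member, -44.3 kcal/mol.

Finally, for the same two members, the barrier in electronic energy above the separated molecules at B3LYP-D3(BJ)/def2-SVP in the gas phase for the 2-pyridyl member, 14.1 kcal/mol, is lower than that for the hydrogen member, 18.4 kcal/mol.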